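Problem. Take the fragmentation `NC[CH2:6][NH:4][CH2:5][CH:9](O)O>>NC[CH-:6][NH+:4]=[CH2:5].O[CH2:9]O`. How high is the barrier above the reactant, and which of the bonds C9-C5 and C9-H6 is further along at the transition state? The answer is wanted in the following convention. The RGD1 data set reports no path followed from this saddle point at a DFT level; it assigned the saddle point to this reaction with a trained classifier. The saddle point and the energies are the set's: electronic energies at B3LYP-D3/TZVP in the gas phase, each side as the set optimised it, each molecule on its own. Ours, at B3LYP-D3(BJ)/def2-SVP on the set's geometries, are the bond orders (Wiberg, IAO basis) and the IAO charges.

Which bonds change? In the reactant H6 sits on C6, and C5 is bonded to both N4 and C9. In the products the former H6 sits on C9, which carries the two hydroxyl groups, and C5 is drawn with a double bond to N4. C9-H6 forms, while C6-H6 and C9-C5 break. At the saddle point the reacting atoms C6, N4, C5, C9 and H6 make a ring of five.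

What would one expect for the barrier? The forecaster reasoned that the charge-separated product has no stabilising group on its carbanionic carbon and should lie high above the amine. It reasoned that the barrier would have to exceed that gap, with two sigma bonds breaking in a small ring and a bent hydrogen transfer. The forecaster thought that the nitrogen lone pair and the two hydroxyl groups could offer some help.

Where would the atoms stand? The forecaster expected a late transition state with C9-C5 greatly stretched. It expected H6 to be somewhat closer to C9 than to C6, though not bonded to it completely.

How high is the climb? The calculation finds a barrier of 81.1 kcal/mol above the reactant. The blind forecast of 90.0 kcal/mol for the barrier was 8.9 kcal/mol too high. The two sides differ by a reaction energy of 51.8 kcal/mol. For the way back there is a 29.3 kcal/mol reverse barrier above the separate products.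

What does the saddle point look like? The optimised structure has C9-H6 at 1.52 Å and C6-H6 at 1.28 Å and C9-C5 at 2.64 Å at the transition state. The guess that H6 would be closer to C9 than to C6 did not hold. On the new bond to hydrogen: the forecast of 1.35 Å for C9-H6 was 0.17 Å too short. For the carbon-carbon separation, the forecast of 2.30 Å for C9-C5 was 0.34 Å too short.

How far has each of the two bonds come? In bond-order terms, C9-C5 stands at 63% of its change in bond order, and C9-H6 stands at 39% of its change in bond order.

In short: a barrier of 81.1 kcal/mol above the reactant at B3LYP-D3/TZVP; C9-C5 further along than C9-H6 at the transition state.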